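The question: for `CSc1ccc([N:7]=[N+:2]=[N-:6])cc1.C[C:3]#[CH:9]>>CSc1ccc(-[n:7]2[n:2][n:6][c:3](C)[cH:9]2)cc1`, what does it cost to reach the transition state, how long are the two forming bonds there, and where on the path does that point stand?

The forecaster thought that the alkyne would be unactivated, with a methyl group as its only weak donor. The step drawn here, read from left to right, is a 1,3-dipolar cycloaddition of an azide to an alkyne. Partner A is `CSc1ccc([N:7]=[N+:2]=[N-:6])cc1`, which bears N2, N6 and N7, and partner B is `[CH:9]#[C:3]C`, which bears C3 and C9.

The azide chain of partner A runs N7, N2, N6, and N7 is joined to an aryl ring that carries a methylthio group in the para position. In partner B the triple bond joins C3, which bears the methyl group, to the terminal carbon C9. Two bonds form, N7-C9 and N6-C3. The drawing thus joins the substituted nitrogen to the terminal carbon and the terminal nitrogen to the methyl-bearing carbon. The product is drawn with a five-membered ring.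

The forecaster reasoned that the methylthio group would be a mild donor and would raise the filled orbital of partner A a little. It judged that the frontier-orbital match would be poor in both directions. Bending partner A and taking partner B out of its linear shape should cost distortion energy, and little electronic compensation should come back. The forecaster concluded that these costs would fix the height of the barrier above the complex of the two partners.

The forecaster assumed that the two new bonds would develop at once but to different degrees. It mistook N6 for the more nucleophilic end of the dipole, which in an azide is the substituted nitrogen N7, and it pictured C9 as the more electrophilic end of the alkyne. It argued that N6 would have to attack the methyl-bearing C3, the less accessible carbon. The forecaster reasoned that N6-C3 should lag and be the longer of the two, while N7-C9 should be more advanced. Both distances should stay well above bonded values. The forecaster inferred that the large driving force of forming the ring would put the transition state on the early side.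

Now the calculation. For the energies, here the level is ωB97M-V/def2-TZVP//B3LYP-D3(BJ)/def2-SVP in the gas phase, energies are told in electronic energy with zero-point energy and a barrier is measured from the complex of the two partners, save where something else is named. In the calculation, the gap from the HOMO of partner B to the LUMO of partner A at B3LYP-D3(BJ)/def2-SVP, 6.3 eV, is smaller than the gap from the HOMO of partner A to the LUMO of partner B at B3LYP-D3(BJ)/def2-SVP, 6.9 eV.

The cost of reaching the saddle point splits into the distortion of each partner and the interaction between them. The 19.5 kcal/mol of electronic energy to distort partner A, the 7.9 kcal/mol of electronic energy to distort partner B and the electronic interaction energy of -12.2 kcal/mol between them add up to the barrier of 15.2 kcal/mol in electronic energy above the separated molecules at B3LYP-D3(BJ)/def2-SVP in the gas phase. The cost of reaching the transition state from the starting pair comes out as a 24.7 kcal/mol barrier at ωB97M-V/def2-TZVP//B3LYP-D3(BJ)/def2-SVP in the gas phase, in electronic energy with zero-point energy, above the complex of the two partners. The blind forecast of 25.5 kcal/mol for the barrier in electronic energy with zero-point energy above the complex of the two partners at ωB97M-V/def2-TZVP//B3LYP-D3(BJ)/def2-SVP in the gas phase was 0.8 kcal/mol too high, which counts as a hit. The whole step carries a -63.4 kcal/mol reaction energy at ωB97M-V/def2-TZVP//B3LYP-D3(BJ)/def2-SVP in the gas phase, in electronic energy with zero-point energy, between the minima at the two ends of the path.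

Next come the geometry and the two forming bonds. The optimised structure has N7-C9 at 2.20 Å at the transition state. The forecast of 2.20 Å for N7-C9 was exactly right, which counts as a hit. Across the forming ring the same structure has N6-C3 at 2.16 Å. The forecast of 2.30 Å for N6-C3 was 0.14 Å too long, which counts as a hit. For scale, the closed ring has N7-C9 at 1.37 Å at the product end of the path and N6-C3 at 1.37 Å.

The last matter is the state of the bonds at the saddle point. For this, the charges are IAO charges and the bond orders are of Wiberg's kind, in the IAO basis, at B3LYP-D3(BJ)/def2-SVP. The two new bonds show a bond order of 0.27 for N7-C9 at the transition state and a bond order of 0.30 for N6-C3. Within the partners the saddle point has a bond order of 2.11 for N2-N6 and a bond order of 2.53 for C9-C3. The two forming bonds have made 22% of their change in bond order on average. The blind forecast that the transition state would be early holds: the saddle point is early.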